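A forecaster was handed the structures, the bonds that change, the level and the medium, and it saw no number of the calculation. What it could read from the drawing is this step: `C/[N:4]=[CH:7]/[O:2][C:3](=O)c1ccc(Cl)cc1>>C[N:4]([CH:7]=[O:2])[C:3](=O)c1ccc(Cl)cc1`. The step drawn here, read from left to right, is a Mumm rearrangement. N4 carries a methyl group and is double-bonded to C7, C7 carries a hydrogen and O2, and O2 is joined to C3, the carbonyl carbon of an acyl group with a chlorine-bearing benzene ring. N4-C3 forms and O2-C3 breaks, C7-N4 drops to a single bond and C7-O2 rises to a double bond. What the drawing leaves open is how high the climb is and what the saddle point looks like.

The forecaster reasoned that N4 would attack C3 with its lone pair and that O2 would release that carbon in the same motion. That lone pair should reach the carbonyl carbon at a poor angle, and that should make the migration costly. In the forecaster's view the nitrogen would be an adequate nucleophile. The chlorine on the ring should make C3 somewhat more electrophilic. The product should be clearly more stable than the reactant, and that should work in favour of the step too. The forecaster judged these points against one another to reach one figure for the barrier. For the geometry the forecaster expected both changing bonds to be stretched beyond normal single bonds. The two lengths should be similar, with N4-C3 slightly longer than O2-C3. The forecaster expected a central transition state.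

Now to the calculation. The setting, unless another is named: electronic energy, ωB97M-V/def2-TZVP//B3LYP-D3(BJ)/def2-SVP, the gas phase, with a barrier measured from the minimum at the reactant end of the path. Level after level on the same structures (the saddle point and the minima on both sides, from B3LYP-D3(BJ)/def2-SVP), the barrier in electronic energy above the minimum at the reactant end of the path in the gas phase reads 20.9 kcal/mol at B3LYP-D3(BJ)/def2-SVP, 20.8 kcal/mol at B3LYP-D3(BJ)/6-31G(d), 25.0 kcal/mol at M06-2X/6-311+G(d,p), 20.6 kcal/mol at PBE0-D3(BJ)/def2-SVP and 22.9 kcal/mol at ωB97M-V/def2-TZVP. The blind forecast of 31.0 kcal/mol for the barrier in electronic energy above the minimum at the reactant end of the path at ωB97M-V/def2-TZVP//B3LYP-D3(BJ)/def2-SVP in the gas phase came out 8.1 kcal/mol too high. The step as a whole comes with a -15.2 kcal/mol reaction energy between the minima at the two ends of the path, in electronic energy at ωB97M-V/def2-TZVP//B3LYP-D3(BJ)/def2-SVP in the gas phase.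

The bond that breaks shows O2-C3 at 1.41 Å at the reactant end of the path and stretches to O2-C3 at 1.82 Å at the transition state. The forecast of 1.72 Å for O2-C3 came out 0.10 Å too short, which counts as a hit. For the bond that forms, the finished molecule shows N4-C3 at 1.42 Å at the product end of the path, and the saddle point shows N4-C3 at 1.91 Å at the transition state. The forecast of 1.80 Å for N4-C3 came out 0.11 Å too short, which counts as a hit.

Charges are IAO charges and bond orders are Wiberg bond orders in the IAO basis, at B3LYP-D3(BJ)/def2-SVP. The two bonds that carry the acyl group across have a bond order of 0.42 for N4-C3 at the transition state and a bond order of 0.44 for O2-C3. Around C7 the optimised structure has a bond order of 1.33 for C7-O2 and a bond order of 1.60 for C7-N4. On the oxygen the calculation has -0.34 e on O2 at the reactant end of the path, set beside -0.44 e on O2 at the transition state. The nitrogen carries -0.32 e on N4 at the reactant end of the path and -0.27 e on N4 at the transition state.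

How far have the bonds come at the top of the climb? N4-C3 has covered 39% of the way to its product bond order, and O2-C3 has covered 51% of the way to its product bond order. The two forming and breaking bonds have made 45% of their change in bond order on average, with a synchronicity of 0.87 at the transition state. On the position of the saddle point along the path, the blind forecast that the transition state would be central holds: this is a central transition state.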